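I want the list of bonds to make and break, and the drawing gives it: `C1CCC([C:9]([CH:1]=[C:3]=[O:7])=[O:8])C1.[CH:6]#[CH:5]>>C1CCC([c:9]2[cH:1][c:3](=[O:7])[cH:5][cH:6][o:8]2)C1`. As drawn, from left to right, this step is a [4+2] cycloaddition of an alpha-oxoketene with an alkyne to a 4H-pyran-4-one.

Start with the new bonds. O8-C6 forms and C3-C5 forms. Two bonds form and none breaks, and these two tie the two molecules into one. Every other change on the list is a change of bond order.

The left-hand molecule is a ketene with a ketone right beside it. Its reacting chain runs O8, C9, C1, C3, O7: O8 is double-bonded to C9, C9 is single-bonded to C1, C1 is double-bonded to C3, and C3 is double-bonded to O7. The right-hand molecule is acetylene, with C5 and C6 joined by a triple bond. O8 and C3 are the two ends of the four-atom stretch O8, C9, C1, C3, and C6 and C5 are the two ends of the alkyne. Each alkyne carbon picks up one new partner: C6 takes O8, and C5 takes C3.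

Walk round the product and the ring is easy to count: O8, C6, C5, C3, C1, C9 and back to O8. That makes a ring of six atoms, five carbons and one oxygen.

The remaining bonds shift as drawn. C9-C1 rises to a double bond. O8-C9 drops to a single bond, so O8 ends as the ring oxygen, with C9 and C6 as its neighbours. C1-C3 drops to a single bond. C6-C5 drops to a double bond. O7-C3 is drawn as a double bond in both the ketene and the product, and O7 ends as the ketone oxygen on C3, across the ring from O8.

Now the groups at the reacting atoms, which make a short list. C9 carries a cyclopentyl group, a saturated ring of five carbons bonded through one of its ring carbons. That group stays on C9 and ends on the product ring next to O8 and C1. C1 carries one hydrogen. C3 carries no hydrogen: its neighbours are C1 and O7, and C5 in the product. C5 and C6 each carry one hydrogen, on both sides of the arrow, so the alkyne brings no substituent to either new bond.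

How far a bond has come means the share that it has made of its change in Wiberg bond order between the path's two ends; energies are electronic, at B3LYP-D3(BJ)/def2-SVP, in the gas phase, counted from the complex of the two partners. This step's barrier is 20.2 kcal/mol and its reaction energy -59.0 kcal/mol. The saddle point has O8-C6 at 2.17 Å (bond order 0.20) and C3-C5 at 2.12 Å (bond order 0.31). The 244 steps of its class, computed alike, have a median of 24% for how far the two forming bonds have come at the saddle point, and eight of ten lie between 15% and 27%; here it is 23% on the mean: this step lies inside that span. Up to a reaction energy of -58.4 kcal/mol, their median, these steps make up the more downhill half, with saddle points at a median of 23%; the other half at 25%: in this class the bonds have come less far at the saddle points of the more downhill steps; this step is of the more downhill half. From class to class: of the 154 classes computed alike, the third whose median reaction energies are the most downhill (-108.0 kcal/mol to -35.0 kcal/mol) has its classes' saddle points at a median of 26%, the middle third 39%, the third at the uphill end (-10.0 kcal/mol to +38.3 kcal/mol) 51%; this step's class, at -58.4 kcal/mol, is of the first third; for related steps textbooks know this direction, the more downhill the earlier the saddle point, as the Hammond postulate. Of every 100 steps of this step's class 0 have the bond in O8-C6's place further along at the saddle point, 67 the one in C3-C5's place, and in 33 the two are level or no call can be made; for this step no call can be made. A next step of this step's class has 9 points to allow for around the class's median: eight of ten or more of its steps keep within that; less far the more downhill that next step is.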